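In `C[n:6]1[n:7][n:3][c:9](-c2cccc(C(F)(F)F)c2)[n:1]1>>C[N-:6][N+:1]#[C:9]c1cccc(C(F)(F)F)c1.[N:7]#[N:3]`, a methyl group sits on N6 and an aryl ring sits on C9. The aryl ring carries a trifluoromethyl group meta to its link with C9. N1 lies between N6 and C9 and carries no group, and N7 and N3 carry none either. The tetrazole ring of the reactant has five atoms.

What must change? C9-N3 and N6-N7 break. N7 and N3 leave as dinitrogen, while N6, N1 and C9 stay behind with the methyl group and the aryl ring. The step drawn here, read from left to right, is a loss of dinitrogen from a 2,5-disubstituted tetrazole to a nitrile imine.

What should this cost? The forecaster reasoned that the ring would give up its delocalisation as the two bonds stretched. It reasoned that the new triple bond would pay off only once the departing fragment was nearly free. The forecaster thought the saddle point would come late on the path, and it argued that this would push the barrier up.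

How high is the climb? Barriers are counted from the minimum at the reactant end of the path; unless something else is named they are given in electronic energy, in the gas phase, at ωB97M-V/def2-TZVP//B3LYP-D3(BJ)/def2-SVP. The calculation gives a barrier of 52.6 kcal/mol in electronic energy above the minimum at the reactant end of the path at ωB97M-V/def2-TZVP//B3LYP-D3(BJ)/def2-SVP in the gas phase. The blind forecast of 41.0 kcal/mol for the barrier in electronic energy above the minimum at the reactant end of the path at ωB97M-V/def2-TZVP//B3LYP-D3(BJ)/def2-SVP in the gas phase came out 11.6 kcal/mol too low.

What happens to that figure in other kinds of energy? The first correction is the zero-point energy, which brings us to a barrier of 48.8 kcal/mol in electronic energy with zero-point energy above the minimum at the reactant end of the path at ωB97M-V/def2-TZVP//B3LYP-D3(BJ)/def2-SVP in the gas phase. The enthalpy of activation is the enthalpy of the saddle point minus that of the reactant, which adds the thermal energy and the pressure-volume term to the zero-point-corrected energy. For this quantity the calculation arrives at a barrier of 49.5 kcal/mol in enthalpy above the minimum at the reactant end of the path at ωB97M-V/def2-TZVP//B3LYP-D3(BJ)/def2-SVP in the gas phase. The next stage is a barrier of 47.6 kcal/mol in free energy (harmonic, 1 atm) above the minimum at the reactant end of the path at ωB97M-V/def2-TZVP//B3LYP-D3(BJ)/def2-SVP in the gas phase. Treating the low modes separately yields a barrier of 47.9 kcal/mol in free energy (low modes after Grimme, 1 atm) above the minimum at the reactant end of the path at ωB97M-V/def2-TZVP//B3LYP-D3(BJ)/def2-SVP in the gas phase. A change of standard state leads to a barrier of 47.6 kcal/mol in free energy (harmonic, 1 M) above the minimum at the reactant end of the path at ωB97M-V/def2-TZVP//B3LYP-D3(BJ)/def2-SVP in the gas phase. With the low-mode treatment at that standard state, the figure stands as a barrier of 47.9 kcal/mol in free energy (low modes after Grimme, 1 M) above the minimum at the reactant end of the path at ωB97M-V/def2-TZVP//B3LYP-D3(BJ)/def2-SVP in the gas phase.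

What do other levels make of the same geometries? With the saddle point and the minima on both sides kept as optimised at B3LYP-D3(BJ)/def2-SVP, the barrier in electronic energy above the minimum at the reactant end of the path in the gas phase comes to 44.6 kcal/mol at B3LYP-D3(BJ)/def2-SVP, 53.7 kcal/mol at PBE0-D3(BJ)/def2-SVP, 51.0 kcal/mol at PBE0-D3(BJ)/def2-TZVP, 52.8 kcal/mol at ωB97X-D/def2-TZVP and 52.6 kcal/mol at ωB97M-V/def2-TZVP. Shift by shift, set against B3LYP-D3(BJ)/def2-SVP, PBE0-D3(BJ)/def2-SVP//B3LYP-D3(BJ)/def2-SVP raises the barrier, counted from the minimum at the reactant end of the path, by 9.1 kcal/mol, both in electronic energy in the gas phase. Staying with that functional on the other basis set, set against B3LYP-D3(BJ)/def2-SVP, PBE0-D3(BJ)/def2-TZVP//B3LYP-D3(BJ)/def2-SVP raises the barrier, counted from the minimum at the reactant end of the path, by 6.4 kcal/mol, both in electronic energy in the gas phase. In the third comparison, set against B3LYP-D3(BJ)/def2-SVP, ωB97X-D/def2-TZVP//B3LYP-D3(BJ)/def2-SVP raises the barrier, counted from the minimum at the reactant end of the path, by 8.2 kcal/mol, both in electronic energy in the gas phase.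

Where does the step lead? The forecaster expected the step to end uphill, since the triple bond of dinitrogen would not repay the lost delocalisation in full. Conjugation of the nitrile imine with the aryl ring should soften that cost.

The step has a 26.1 kcal/mol reaction energy in electronic energy between the minima at the two ends of the path at B3LYP-D3(BJ)/def2-SVP in the gas phase. The calculation also reports a 28.8 kcal/mol reaction energy in electronic energy between the minima at the two ends of the path at ωB97M-V/def2-TZVP//B3LYP-D3(BJ)/def2-SVP in the gas phase. The blind forecast of 21.0 kcal/mol for the reaction energy in electronic energy between the minima at the two ends of the path at ωB97M-V/def2-TZVP//B3LYP-D3(BJ)/def2-SVP in the gas phase came out 7.8 kcal/mol too low.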